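Let us look first at what sits on the reacting atoms in `CO/[CH:3]=[CH:4]/[CH:8]=[O:1].C/[CH:6]=[CH:2]\C>>CO[C@@H:3]1[CH:4]=[CH:8][O:1][C@@H:2](C)[C@H:6]1C`. On the left-hand partner C3 carries the methoxy group, C8 is the carbonyl carbon bonded to O1, and C4 stands between C3 and C8. On the right-hand partner C2 and C6 are joined by a double bond, and each carries a methyl group. Two bonds form, C3-C6 and O1-C2. C3-C4, C8-O1 and C6-C2 each drop to a single bond, and C4-C8 rises to a double bond. The methoxy group stays on C3, and the methyl groups stay on C2 and C6. The drawn product holds a six-membered ring with one oxygen in it.

As drawn, from left to right, this step is a hetero-Diels-Alder reaction of a heterodiene with an alkene.

What should the structures alone lead us to? The forecaster reasoned that the methoxy group on C3 would feed density back and weaken the polarity match. It reasoned that methyl groups on both alkene carbons would add pressure at the forming bonds. The forecaster judged that these two effects would raise the barrier. It reasoned that C3-C6 would form before O1-C2 and build carbocation-like character at C2 for the methyl group there to stabilise. The forecaster expected the weaker O1-C2 to form as the oxygen swung in. It expected no intermediate and a single transition state in one continuous stage. That transition state should sit at an intermediate point, neither early nor late.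

Now to the calculation. Here the level is B3LYP-D3(BJ)/def2-SVP in the gas phase, energies are told in electronic energy and a barrier is measured from the complex of the two partners, save where something else is named. The transition state computed for this step is the exo one; the endo one lies lower in energy. By bond order is meant the Wiberg bond order in the IAO basis.

Our eyes go to C3-C6 and O1-C2. 5% of the way along the stretch of the path in which the bonds change, the electronic energy at B3LYP-D3(BJ)/def2-SVP in the gas phase lies 11.5 kcal/mol above the complex of the two partners; C3-C6 measures 2.59 Å (bond order 0.06), O1-C2 measures 2.45 Å (0.05).

Where does the transition state lie? The transition state is reached at 54% of the stretch of the path in which the bonds change. The blind forecast that the transition state would be central holds: at the transition state the two forming bonds stand, on average, at 44% of their change in bond order; under 40% counts as early and over 60% as late, so it is central; the per cent of the stretch measures something else, the place on the way.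

How many stages does the path run in? The blind forecast that the path would run in one stage holds: the path runs in one stage.

How high is the climb? The calculation gives a barrier of 30.4 kcal/mol in electronic energy above the complex of the two partners at ωB97M-V/def2-TZVP//B3LYP-D3(BJ)/def2-SVP in the gas phase. Beside it stands a barrier of 27.2 kcal/mol in electronic energy above the complex of the two partners at B3LYP-D3(BJ)/def2-SVP in the gas phase. The blind forecast of 27.0 kcal/mol for the barrier in electronic energy above the complex of the two partners at B3LYP-D3(BJ)/def2-SVP in the gas phase proved 0.2 kcal/mol too low, which counts as a hit.

Do C3-C6 and O1-C2 change together or one after the other? C3-C6 is half changed at 55% of the stretch of the path in which the bonds change, and O1-C2 is half changed at 60% of that stretch. The blind forecast that C3-C6 would change before O1-C2 along the path stays open: the calculation does not settle it.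

Once more we look at C3-C6 and O1-C2. 98% of the way along the stretch of the path in which the bonds change, the electronic energy at B3LYP-D3(BJ)/def2-SVP in the gas phase lies 0.6 kcal/mol below the complex of the two partners; C3-C6 measures 1.61 Å (bond order 0.92), O1-C2 measures 1.57 Å (0.85). At 98% of that stretch the path is not yet at its end: the energy there lies 15.9 kcal/mol above the minimum at the product end of the path. For the whole step we find a reaction energy of -16.5 kcal/mol in electronic energy between the minima at the two ends of the path at B3LYP-D3(BJ)/def2-SVP in the gas phase.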